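Two bonds have to be made in `C/[CH:7]=[CH:9]\[CH:6]=[CH2:1].COC(OC)[CH:8]=[O:3]>>COC(OC)[C@@H:8]1[CH2:1][CH:6]=[CH:9][C@H:7](C)[O:3]1`: C1-C8 and C7-O3. No bond is lost outright. C8-O3 drops to a single bond, C1-C6 and C9-C7 each drop to a single bond, and C6-C9 rises to a double bond. The methylene end C1 joins the carbonyl carbon C8, which carries the dimethoxymethyl group, and C7, which carries the methyl group, joins the carbonyl oxygen O3.

The step drawn here, read from left to right, is a hetero-Diels-Alder reaction of a diene with a heterodienophile.

At which level was the saddle point located? The saddle point and the minima on both sides were optimised at B3LYP-D3(BJ)/def2-SVP, and every other level here is a single point on those geometries. At the saddle point the reacting atoms form a ring of six atoms, in the exo arrangement.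

Which way does each of the other levels take the barrier, and by how much? For the energies from here on, unless the sentence names something else, read every energy as electronic energy at B3LYP-D3(BJ)/def2-SVP in the gas phase and every barrier as measured from the separated molecules. The first single point keeps the basis set of the geometry's level and changes the functional: going from B3LYP-D3(BJ)/def2-SVP to ωB97X-D/def2-SVP//B3LYP-D3(BJ)/def2-SVP, in electronic energy in the gas phase, raises the barrier, counted from the separated molecules, by 4.1 kcal/mol. The next one keeps that functional and changes the basis set: going from B3LYP-D3(BJ)/def2-SVP to ωB97X-D/6-311+G(d,p)//B3LYP-D3(BJ)/def2-SVP, in electronic energy in the gas phase, raises the barrier, counted from the separated molecules, by 6.0 kcal/mol. Another basis set closes the series: going from B3LYP-D3(BJ)/def2-SVP to ωB97X-D/def2-TZVP//B3LYP-D3(BJ)/def2-SVP, in electronic energy in the gas phase, raises the barrier, counted from the separated molecules, by 7.4 kcal/mol.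

What are the barriers themselves, level by level? On its own optimised geometries, the calculation gives a 20.6 kcal/mol barrier in electronic energy above the separated molecules at B3LYP-D3(BJ)/def2-SVP in the gas phase. The first single point yields a 24.7 kcal/mol barrier in electronic energy above the separated molecules at ωB97X-D/def2-SVP//B3LYP-D3(BJ)/def2-SVP in the gas phase. The second brings a 26.6 kcal/mol barrier in electronic energy above the separated molecules at ωB97X-D/6-311+G(d,p)//B3LYP-D3(BJ)/def2-SVP in the gas phase. The third ends the series with a 28.0 kcal/mol barrier in electronic energy above the separated molecules at ωB97X-D/def2-TZVP//B3LYP-D3(BJ)/def2-SVP in the gas phase.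

Now the reaction energies, in the same order of levels. The optimised minima carry a reaction energy that comes to -32.7 kcal/mol in electronic energy between the separate, relaxed molecules of the two sides at B3LYP-D3(BJ)/def2-SVP in the gas phase. The first single point yields a reaction energy that comes to -38.1 kcal/mol in electronic energy between the separate, relaxed molecules of the two sides at ωB97X-D/def2-SVP//B3LYP-D3(BJ)/def2-SVP in the gas phase. The second brings a reaction energy that comes to -32.2 kcal/mol in electronic energy between the separate, relaxed molecules of the two sides at ωB97X-D/6-311+G(d,p)//B3LYP-D3(BJ)/def2-SVP in the gas phase. The third ends the series with a reaction energy that comes to -31.2 kcal/mol in electronic energy between the separate, relaxed molecules of the two sides at ωB97X-D/def2-TZVP//B3LYP-D3(BJ)/def2-SVP in the gas phase.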